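Before you look at any result, ask what the forecaster had to work with. It could see the structures, the bonds that change, the level and the medium, and it could see no number at all. This is the step it had in front of it: `CC(=O)OC[C:9]1=[CH:1][C@H:7](C)[S:4](=O)(=O)[CH2:6]1>>CC(=O)OC[C:9](/[CH:1]=[CH:7]\C)=[CH2:6].O=[S:4]=O`. As drawn, from left to right, this step is a cheletropic loss of sulfur dioxide from a 3-sulfolene to a diene.

What can you read off the drawing? The reactant has a five-membered ring made of S4, C6, C9, C1 and C7, and S4 carries two oxygens. C1 and C9 share the ring double bond. C7 bears a methyl group and one hydrogen, C6 is a methylene carbon, and C9 carries the acetoxymethyl group. Two bonds break, C7-S4 and C6-S4. C7-C1 rises to a double bond, C9-C6 rises to a double bond, and C1-C9 drops to a single bond.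

So what did the forecaster make of this? The forecaster reasoned that two strong bonds would have to stretch at once on the way to the transition state. The forecaster expected the methyl group on C7 to lower the barrier a little. Forcing that methyl group cis in the diene was thought to give some of this back. The forecaster reasoned that the acetoxymethyl group would matter little to the barrier, since C9 was not bonded to sulfur.

What about the two breaking bonds? The forecaster argued that they were not equivalent. The forecaster reasoned that allylic and partly radical character would be better stabilised at the secondary carbon C7 than at C6. It concluded that C7-S4 would be the more advanced bond and noticeably longer at the transition state, while C6-S4 would stay behind. The forecaster pictured a transition state sitting centrally between reactant and product.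

Now you can open the calculation. Barriers are counted from the reactant at its lowest located minimum; unless something else is named they are given in enthalpy, in the gas phase, at ωB97M-V/def2-TZVP//B3LYP-D3(BJ)/def2-SVP. Begin with the two ends of the step. For the step as a whole, the calculation gives a 19.2 kcal/mol reaction energy in enthalpy between the separate, relaxed molecules of the two sides at ωB97M-V/def2-TZVP//B3LYP-D3(BJ)/def2-SVP in the gas phase.

How much does a surrounding medium shift the barrier? Take the polar medium of the pair. Going from the gas phase to a conductor-like polarizable continuum model of acetonitrile at B3LYP-D3(BJ)/def2-SVP, in electronic energy, raises the barrier, counted from the reactant at its lowest located minimum, by 3.0 kcal/mol. Now take the other one. Going from the gas phase to a conductor-like polarizable continuum model of toluene at B3LYP-D3(BJ)/def2-SVP, in electronic energy, raises the barrier, counted from the reactant at its lowest located minimum, by 1.7 kcal/mol.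

And how high is the barrier itself, method by method? Read this next sentence to its end, because the last value is the one that counts here. The barrier in enthalpy above the reactant at its lowest located minimum in the gas phase, always with the saddle point and the minima on both sides as optimised at B3LYP-D3(BJ)/def2-SVP, comes to 18.6 kcal/mol at B3LYP-D3(BJ)/def2-SVP, 32.2 kcal/mol at M06-2X/def2-TZVP, 26.9 kcal/mol at PBE0-D3(BJ)/def2-SVP, 28.5 kcal/mol at ωB97X-D/def2-SVP and 34.6 kcal/mol at ωB97M-V/def2-TZVP. The blind forecast of 32.0 kcal/mol for the barrier in enthalpy above the reactant at its lowest located minimum at ωB97M-V/def2-TZVP//B3LYP-D3(BJ)/def2-SVP in the gas phase was 2.6 kcal/mol too low.

What does the path look like? The path has a single stage.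

Now for the geometry, starting from the ring as it rests. The path opens with a C7-S4 distance of 1.86 Å at the reactant end of the path and a C6-S4 distance of 1.83 Å. Move to the transition state and look at the carbon with the methyl group, where the optimised structure has a C7-S4 distance of 2.39 Å at the transition state. The forecast of 2.55 Å for C7-S4 was 0.16 Å too long. At the methylene carbon, the same structure has a C6-S4 distance of 2.29 Å. The forecast of 2.30 Å for C6-S4 was 0.01 Å too long, which counts as a hit. Placed side by side, C7-S4 at the transition state, 2.39 Å, is longer than C6-S4, 2.29 Å.

Lengths are one measure, and bonding is another. The bond orders are of Wiberg's kind, in the IAO basis and the charges are IAO charges, at B3LYP-D3(BJ)/def2-SVP. How much bonding to sulfur remains? The structure has a C7-S4 bond order of 0.30 at the transition state and a C6-S4 bond order of 0.36. The bond order of C6-S4 at the transition state, 0.36, is larger than that of C7-S4, 0.30. And the carbon frame around them? There you find a C7-C1 bond order of 1.38 at the transition state, a C9-C6 bond order of 1.35 and a C1-C9 bond order of 1.46.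

Next, follow the charges along the path, atom by atom. Sulfur shows a charge of 1.90 e on S4 at the reactant end of the path and a charge of 1.50 e on S4 at the transition state. The methyl-bearing carbon shows a charge of -0.28 e on C7 at the reactant end of the path and a charge of -0.15 e on C7 at the transition state. The methylene carbon shows a charge of -0.44 e on C6 at the reactant end of the path and a charge of -0.32 e on C6 at the transition state.

How far have the two breaking bonds come? C7-S4 has made 60% of its change in bond order, and C6-S4 has made 52% of its change in bond order. On average the two breaking bonds stand at 56% of their change in bond order. On the look of the transition state, the blind forecast that the transition state would be central holds: the transition state is central.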